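A: Here is the step as drawn: `N/C(=N/[H])c1ccc(-c2cc3c([c:2]([O-:8])cc(c3)/C(=N\[H])N)o2)cc1.[CH3:3][Cl:6]>>c1(ccc(/C(N)=N\[H])cc1)-c1oc2c(cc(c[c:2]2[O:8][CH3:3])/C(=N\[H])N)c1.[Cl-:6]`.

A: The forecaster pictured O8 attacking C3 opposite Cl6 in one concerted act. The forecaster reasoned that hydrogens alone on C3 would leave the approach open.

B: How would you class the step?

A: The drawing shows a halide displacement at carbon by an aryloxide.

A: O8-C3 forms and C3-Cl6 breaks.

B: And the oxygen as the attacker?

A: The forecaster judged that this oxygen would be a much weaker nucleophile than a simple alkoxide. The forecaster reasoned that the charge on O8 would spread into the fused rings and that the amidine groups would withdraw further density. The forecaster also reasoned that the large framework would stabilize the anion.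

B: What would that do to the climb?

A: The forecaster reasoned that the anion would have to give up much of that spreading at the saddle point, and it reasoned that this loss should cost energy. The forecaster also argued that joining two species into one would add a free-energy cost of its own.

B: And the shape of the transition state?

A: The forecaster judged that it would be fairly central, with C3-Cl6 stretched and O8-C3 well beyond its final length.

B: Now the calculation, please.

A: The source of both energies and geometries is OrbMol v2, a neural network potential. Energies are gas-phase free energy (low modes after Grimme, at 298 K and 1 atm), counted from the separate molecules, unless said otherwise.

B: How high is the barrier?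

A: The calculation yields a barrier of 19.0 kcal/mol. The blind forecast of 16.0 kcal/mol for the barrier was 3.0 kcal/mol too low. A single starting conformer underlies the barrier.

B: And the two sides of the reaction?

A: They come out with a reaction energy of 4.8 kcal/mol, between the separate, relaxed molecules of the two sides.

B: What bonding does the transition state show?

A: Bond orders (Wiberg) and charges come from GFN2-xTB. The saddle point carries a bond order of 0.39 for O8-C3 at the transition state, a bond order of 0.50 for C3-Cl6 and a bond order of 1.32 for C2-O8.

B: Where does the charge sit?

A: The substrate has given up charge at the saddle point, and the chloromethane has taken up charge at the transition state.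

B: Now the lengths, with the bond that breaks.

A: The chloromethane shows C3-Cl6 measuring 1.81 Å at the reactant end. The computed saddle point has a C3-Cl6 length of 2.24 Å at the transition state. The forecast of 2.13 Å for C3-Cl6 ended up 0.11 Å too short.

B: And the new bond?

A: The product has O8-C3 at 1.43 Å at the product end. The optimised saddle point shows an O8-C3 separation of 1.99 Å in the transition structure. The forecast of 1.96 Å for O8-C3 proved 0.03 Å too short. The potential imitates ωB97M-V with def2-TZVPD. In a polar solvent, which stabilises the halide ion, such an alkylation as a rule runs downhill; the uphill reaction energy holds for the gas phase.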